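A cyano group sits on a carbon of a three-membered ring in the step `C1N[C@H:5]1[C:8]#[N:6]>>C1N[C@H:5]1[N+:6]#[C-:8]`. A class here gathers steps in which the same bonds change; in this step a carbon-nitrogen bond forms and a carbon-carbon bond breaks; its fellow members are steps that start from one molecule, from two public data sets, recomputed here. In the steps of one class the same bonds change and the same ones share an atom; the members have at most 10 non-hydrogen atoms.

What is the reactant? It is an aziridine carrying a cyano group: a three-membered ring of two carbons and one nitrogen, with a hydrogen on the ring nitrogen. C5 is the ring carbon that bears the substituent. It is a stereocentre, holds one hydrogen and is bonded to the ring nitrogen, to the ring methylene carbon and to C8. C8 is the cyano carbon, joined to N6 by a triple bond, and N6 is a terminal atom with no further neighbour.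

Which bonds change? Two, and both end on C5: C8-C5 breaks and N6-C5 forms. Reactant and product are isomers, with one molecule on each side of the arrow.

What is new in the product? C5 now bears an isocyano group. N6, bonded to C5 and to C8, carries a formal positive charge, and C8, now the terminal atom, carries a formal negative charge.

In this class one molecule passes through the saddle point; its barriers here are measured from the minimum at the reactant end of the path, at B3LYP-D3(BJ)/def2-SVP, gas phase, on that level's own geometries and harmonic frequencies. No vibration is ever at rest; what all of them keep at absolute zero is the zero-point energy, and its change enters the barrier. -2.2 kcal/mol: that is the correction of this step, whose barrier is 63.1 kcal/mol in electronic energy and 60.9 kcal/mol with zero-point energy. Over 250 counted steps of the class: a median correction of -2.1 kcal/mol, -3.1 kcal/mol to -1.7 kcal/mol for four in five; this step's correction lies inside that range. On a further step of the class take 2.1 kcal/mol off the electronic barrier and keep a margin of 1.0 kcal/mol: that held in at least four of five counted steps. For this step the median correction gives 61.0 kcal/mol, the computed barrier 60.9 kcal/mol: a gap of 0.1 kcal/mol, inside the margin.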